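What would one make of `C=[C:7]1[N:2]=[CH:3][CH:5]1O` at first sight? The forecaster thought of a four-electron ring opening of a four-membered ring. It reasoned that this should happen in a single event, with both ring termini turning as the ring opens.

What do the drawn structures say? The ring of the reactant holds four atoms: C7, N2, C3 and C5. C7 bears a methylene group outside the ring, and C5 bears the hydroxy group. In the product `C=[C:7]=[N:2]/[CH:3]=[CH:5]\O` there is no ring. C5-C7 breaks. C5-C3 rises to a double bond, C3-N2 drops to a single bond, and N2-C7 rises to a double bond. No new bond forms, and the product side is one molecule.

How high did the forecaster think the barrier would be? It reasoned that opening the small ring should release energy. The forecaster argued that the hydroxy group would have to turn inward, toward the nitrogen, to give the geometry of the new double bond. It expected this inward turn to cost some stabilisation, and it expected a contact between the hydroxyl hydrogen and N2 to give part of that back. The forecaster concluded that the barrier should lie somewhat below that of a parent ring opening of this type.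

Where did it think the transition state would stand? The forecaster reasoned that the release of energy would pull the saddle point toward the reactant side. It also reasoned that both termini would need to turn a good deal before the cumulated double bonds could appear. The forecaster judged that these two pulls should balance and guessed a central transition state. The breaking bond was expected to be considerably stretched there.

What does the saddle point look like? The reacting atoms form a ring of four atoms, and the calculation gives C5-C7 measuring 2.11 Å at the transition state. A word on terms: by bond order is meant the Wiberg bond order in the IAO basis, by charge the IAO charge, at B3LYP-D3(BJ)/def2-SVP on the data set's geometries. The calculation gives a C5-C7 bond order of 0.48 at the transition state, and C5-C7 has made 56% of its change in bond order. Around the rest of the ring the calculation finds a C5-C3 bond order of 1.30, a C3-N2 bond order of 1.45 and an N2-C7 bond order of 1.45. On the two carbons of the breaking bond the calculation places 0.03 e on C5 and 0.13 e on C7.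

How are the energies counted? Throughout, energies are given in electronic energy at B3LYP-D3/TZVP in the gas phase, unless something else is named, and a barrier is counted from the reactant as the data set optimised it on its own. The RGD1 data set reports no path followed from this saddle point at a DFT level; it assigned the saddle point to this reaction with a trained classifier; the energies, at B3LYP-D3/TZVP, are the set's own, and the bond orders and charges are ours, at B3LYP-D3(BJ)/def2-SVP on the set's geometries. The data set lists this step in the opposite direction: the side told here as the reactant is the one that it lists as the product, and the barrier told here is counted from the data set's own energies of the saddle point and of that side.

How high is the climb? The calculation gives a 41.1 kcal/mol barrier in electronic energy at B3LYP-D3/TZVP in the gas phase (above the reactant as the data set optimised it on its own).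

What separates the two sides? The calculation gives a reaction energy in electronic energy at B3LYP-D3/TZVP in the gas phase (between the molecules of the two sides, each as the data set optimised it on its own) that comes to -9.5 kcal/mol.

And the way back? For ring closure the calculation gives a reverse barrier in electronic energy at B3LYP-D3/TZVP in the gas phase (above the product as the data set optimised it on its own) that comes to 50.6 kcal/mol.

What became of the forecast? On the barrier: the blind forecast of 28.0 kcal/mol for the barrier in electronic energy at B3LYP-D3/TZVP in the gas phase (above the reactant as the data set optimised it on its own) came out 13.1 kcal/mol too low. On the place of the saddle point: the blind forecast that the transition state would be central holds: the transition state is central. On the breaking bond: the blind forecast of 2.10 Å for C5-C7 at the transition state came out 0.01 Å too short, which counts as a hit.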